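How high is the barrier of the step `CC(C)C[C:2]([C:7](C)=[O:10])=[C:8]=[O:1].CO[C:9]#[CH:4]>>CO[c:9]1[o:10][c:7](C)[c:2](CC(C)C)[c:8](=[O:1])[cH:4]1`, and how does its value depend on the kind of energy, the level and the medium?

In `C[C:7](=[O:10])[C:2](=[C:8]=[O:1])CC(C)C` the carbon C2 carries an isobutyl group and is bonded to two further carbons. C7 bears a methyl group and the carbonyl oxygen O10, and C8 is the ketene carbon, double-bonded to O1. In `[CH:4]#[C:9]OC` the carbon C9 bears a methoxy group, and C4 is the terminal carbon with its hydrogen. Two bonds form, O10-C9 and C8-C4. C7-C2 rises to a double bond, while O10-C7 and C2-C8 drop to single bonds and C4-C9 drops from a triple to a double bond. The product `COc1cc(=O)c(CC(C)C)c(C)o1` holds a six-membered ring.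

The step drawn here, read from left to right, is a [4+2] cycloaddition of an alpha-oxoketene with an alkyne to a 4H-pyran-4-one.

The forecaster reasoned that the ketene carbon C8 would be strongly electrophilic. It reasoned that O10 would be the nucleophilic end of the diene. The methoxy group should push electron density onto C4. The forecaster expected this push and the pull of the acyl ketene to ease the barrier, but it thought that bending the cumulene should still cost something. Converting two high-energy unsaturated units into a conjugated ring should release a large amount of energy.

Now for the height of the barrier. What follows is electronic energy at ωB97M-V/def2-TZVP on geometries from B3LYP-D3(BJ)/def2-SVP in the gas phase wherever nothing else is named, with each barrier counted from the separated molecules. For this saddle point the calculation gives a barrier of 12.9 kcal/mol in electronic energy above the separated molecules at ωB97M-V/def2-TZVP//B3LYP-D3(BJ)/def2-SVP in the gas phase. The blind forecast of 16.0 kcal/mol for the barrier in electronic energy above the separated molecules at ωB97M-V/def2-TZVP//B3LYP-D3(BJ)/def2-SVP in the gas phase was 3.1 kcal/mol too high.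

The first change of kind brings a barrier of 13.8 kcal/mol in electronic energy with zero-point energy above the separated molecules at ωB97M-V/def2-TZVP//B3LYP-D3(BJ)/def2-SVP in the gas phase. Next comes a barrier of 13.2 kcal/mol in enthalpy above the separated molecules at ωB97M-V/def2-TZVP//B3LYP-D3(BJ)/def2-SVP in the gas phase. The step to free energy yields a barrier of 27.4 kcal/mol in free energy (harmonic, 1 atm) above the separated molecules at ωB97M-V/def2-TZVP//B3LYP-D3(BJ)/def2-SVP in the gas phase.

The treatment after Grimme places each vibration's entropy between that of a harmonic oscillator and that of a free rotor, with softer vibrations nearer the rotor, while zero-point energy and enthalpy stay harmonic. Applied here, it yields a barrier of 27.4 kcal/mol in free energy (low modes after Grimme, 1 atm) above the separated molecules at ωB97M-V/def2-TZVP//B3LYP-D3(BJ)/def2-SVP in the gas phase.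

A change of standard state gives a barrier of 25.5 kcal/mol in free energy (harmonic, 1 M) above the separated molecules at ωB97M-V/def2-TZVP//B3LYP-D3(BJ)/def2-SVP in the gas phase. Its counterpart is a barrier of 25.5 kcal/mol in free energy (low modes after Grimme, 1 M) above the separated molecules at ωB97M-V/def2-TZVP//B3LYP-D3(BJ)/def2-SVP in the gas phase.

The level of theory is the next variable. With the saddle point and the minima on both sides kept as optimised at B3LYP-D3(BJ)/def2-SVP, the barrier in electronic energy above the separated molecules in the gas phase comes to 7.2 kcal/mol at B3LYP-D3(BJ)/def2-SVP, 9.8 kcal/mol at M06-2X/6-31G(d), 13.9 kcal/mol at M06-2X/def2-TZVP and 12.9 kcal/mol at ωB97M-V/def2-TZVP. Set against B3LYP-D3(BJ)/def2-SVP, M06-2X/6-31G(d)//B3LYP-D3(BJ)/def2-SVP raises the barrier, counted from the separated molecules, by 2.6 kcal/mol, both in electronic energy in the gas phase. Likewise, set against B3LYP-D3(BJ)/def2-SVP, M06-2X/def2-TZVP//B3LYP-D3(BJ)/def2-SVP raises the barrier, counted from the separated molecules, by 6.7 kcal/mol, both in electronic energy in the gas phase.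

Solvent comes last. Going from the gas phase to a conductor-like polarizable continuum model of toluene at B3LYP-D3(BJ)/def2-SVP, in electronic energy, raises the barrier, counted from the separated molecules, by 1.4 kcal/mol. Next, going from the gas phase to the SMD (solvation model based on density) continuum model of toluene at B3LYP-D3(BJ)/def2-SVP, in electronic energy, raises the barrier, counted from the separated molecules, by 1.5 kcal/mol. Then, going from the gas phase to a conductor-like polarizable continuum model of acetonitrile at B3LYP-D3(BJ)/def2-SVP, in electronic energy, raises the barrier, counted from the separated molecules, by 2.5 kcal/mol. Finally, going from the gas phase to the SMD (solvation model based on density) continuum model of acetonitrile at B3LYP-D3(BJ)/def2-SVP, in electronic energy, raises the barrier, counted from the separated molecules, by 2.6 kcal/mol.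

Where does the step lead? The geometry's own level gives a -69.9 kcal/mol reaction energy in electronic energy between the minima at the two ends of the path at B3LYP-D3(BJ)/def2-SVP in the gas phase. The path ends with a -66.2 kcal/mol reaction energy in electronic energy between the minima at the two ends of the path at ωB97M-V/def2-TZVP//B3LYP-D3(BJ)/def2-SVP in the gas phase. The separated species show a -73.1 kcal/mol reaction energy in electronic energy between the separate, relaxed molecules of the two sides at ωB97M-V/def2-TZVP//B3LYP-D3(BJ)/def2-SVP in the gas phase. The blind forecast of -62.0 kcal/mol for the reaction energy in electronic energy between the separate, relaxed molecules of the two sides at ωB97M-V/def2-TZVP//B3LYP-D3(BJ)/def2-SVP in the gas phase was 11.1 kcal/mol too high.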